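What exactly is the barrier of this step, if one saddle point can carry several numbers?

Start with the drawing: `C[C:5]([CH:2]=[CH2:7])=[CH2:1].O=C[C:4](F)=[CH2:3]>>C[C:5]1=[CH:2][CH2:7][C@:4](F)(C=O)[CH2:3][CH2:1]1`. C5 carries a methyl group and stands next to the methylene end C1. C4 carries a fluorine and a formyl group, and its partner C3 is a bare methylene end. As drawn, from left to right, this step is a Diels-Alder reaction. C7-C4 and C1-C3 form, and a ring of six atoms closes. C2-C5 rises to a double bond, while C7-C2, C5-C1 and C4-C3 each drop to a single bond. The saddle point in question is the endo one, with the formyl group s-cis to the C4-C3 double bond.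

A blind forecaster reasoned that the formyl group would lower the acceptor orbital of its alkene. The methyl group should raise the donor orbital of the diene moderately. The forecaster judged that the fluorine on C4 and the new quaternary centre would cost a little extra. A strongly exothermic step was expected, since two pi bonds would turn into two sigma bonds. Lost conjugation and the fluorinated quaternary centre should reduce that gain slightly.

Now for numbers, under one convention: energies are given in electronic energy at ωB97M-V/def2-TZVP//B3LYP-D3(BJ)/def2-SVP in the gas phase and a barrier is counted from the separated molecules, unless something else is named. The calculation gives a barrier that comes to 17.0 kcal/mol in electronic energy above the separated molecules at ωB97M-V/def2-TZVP//B3LYP-D3(BJ)/def2-SVP in the gas phase. The blind forecast of 17.0 kcal/mol for the barrier in electronic energy above the separated molecules at ωB97M-V/def2-TZVP//B3LYP-D3(BJ)/def2-SVP in the gas phase proved exactly right, which counts as a hit.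

Next on the ladder comes a barrier that comes to 18.5 kcal/mol in electronic energy with zero-point energy above the separated molecules at ωB97M-V/def2-TZVP//B3LYP-D3(BJ)/def2-SVP in the gas phase. The step after that brings a barrier that comes to 17.9 kcal/mol in enthalpy above the separated molecules at ωB97M-V/def2-TZVP//B3LYP-D3(BJ)/def2-SVP in the gas phase.

The free energy of activation is the gap in Gibbs free energy between the saddle point and the reactants at a chosen temperature and standard state. On that scale the same saddle point has a barrier that comes to 31.1 kcal/mol in free energy (harmonic, 1 atm) above the separated molecules at ωB97M-V/def2-TZVP//B3LYP-D3(BJ)/def2-SVP in the gas phase. Changing the treatment of the low modes gives a barrier that comes to 31.6 kcal/mol in free energy (low modes after Grimme, 1 atm) above the separated molecules at ωB97M-V/def2-TZVP//B3LYP-D3(BJ)/def2-SVP in the gas phase. Changing the standard state gives a barrier that comes to 29.2 kcal/mol in free energy (harmonic, 1 M) above the separated molecules at ωB97M-V/def2-TZVP//B3LYP-D3(BJ)/def2-SVP in the gas phase. With both changes we reach a barrier that comes to 29.7 kcal/mol in free energy (low modes after Grimme, 1 M) above the separated molecules at ωB97M-V/def2-TZVP//B3LYP-D3(BJ)/def2-SVP in the gas phase.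

Now keep the geometries and change the method: the barrier in electronic energy above the separated molecules in the gas phase, always with the saddle point and the minima on both sides as optimised at B3LYP-D3(BJ)/def2-SVP, comes to 8.7 kcal/mol at B3LYP-D3(BJ)/def2-SVP, 8.2 kcal/mol at B3LYP-D3(BJ)/6-31G(d), 9.9 kcal/mol at PBE0-D3(BJ)/def2-TZVP, 16.8 kcal/mol at ωB97X-D/def2-TZVP and 17.0 kcal/mol at ωB97M-V/def2-TZVP. Taken one at a time, from B3LYP-D3(BJ)/def2-SVP to B3LYP-D3(BJ)/6-31G(d)//B3LYP-D3(BJ)/def2-SVP the barrier, counted from the separated molecules, moves by 0.5 kcal/mol: the two values count as about the same; both barriers are in electronic energy in the gas phase. Next, from B3LYP-D3(BJ)/def2-SVP to PBE0-D3(BJ)/def2-TZVP//B3LYP-D3(BJ)/def2-SVP the barrier, counted from the separated molecules, rises by 1.2 kcal/mol; both barriers are in electronic energy in the gas phase. Then, from B3LYP-D3(BJ)/def2-SVP to ωB97X-D/def2-TZVP//B3LYP-D3(BJ)/def2-SVP the barrier, counted from the separated molecules, rises by 8.1 kcal/mol; both barriers are in electronic energy in the gas phase.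

Last, where the step leads. The path ends with a reaction energy of -43.8 kcal/mol in electronic energy between the minima at the two ends of the path at ωB97M-V/def2-TZVP//B3LYP-D3(BJ)/def2-SVP in the gas phase. The geometry's own method gives a reaction energy of -40.2 kcal/mol in electronic energy between the minima at the two ends of the path at B3LYP-D3(BJ)/def2-SVP in the gas phase. The step also has a reaction energy of -50.0 kcal/mol in electronic energy between the separate, relaxed molecules of the two sides at ωB97M-V/def2-TZVP//B3LYP-D3(BJ)/def2-SVP in the gas phase. The blind forecast of -40.0 kcal/mol for the reaction energy in electronic energy between the separate, relaxed molecules of the two sides at ωB97M-V/def2-TZVP//B3LYP-D3(BJ)/def2-SVP in the gas phase proved 10.0 kcal/mol too high.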